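Which bonds have to be made and broken in `COC(=O)[C:9]([C:2](C(C)(C)C)=[CH2:6])=[N+:1]=[N-:7]>>COC(=O)[C:9]1=[C:2](C(C)(C)C)[CH2:6][N:7]=[N:1]1`? C6-N7 forms, and it is the one new bond. C6-C2, a double bond as drawn, drops to a single bond. C2-C9 rises to a double bond, and C9-N1 drops from a double to a single bond. As drawn, no bond breaks outright.

Any number has to wait until the atoms are placed. In the starting molecule `[CH2:6]=[C:2]([C:9](=[N+:1]=[N-:7])C(=O)OC)C(C)(C)C`, C9 carries the ester group and is bonded to N1, and N7 stands at the outer end of the two nitrogens. The drawn formal charges are plus on N1 and minus on N7. C2 stands next to C9 and carries the tert-butyl group and the methylene end C6. The atoms C6, C2, C9, N1 and N7 therefore make a chain of five, with C6 at one end and N7 at the other.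

The product `COC(=O)[C:9]1=[C:2](C(C)(C)C)[CH2:6][N:7]=[N:1]1` carries no formal charges and holds a five-membered ring. Its members are the five atoms of that chain, with C6 now joined to N7. The ester group stays on C9, the tert-butyl group stays on C2, and C6 keeps its two hydrogens.

The step drawn here, read from left to right, is a 1,5-electrocyclisation of a vinyldiazo compound to a 3H-pyrazole.

What has to be known about this step? Does the path pass through one stage or through more? How high does it climb from the reactant end? Where on the path does the transition state lie, and how far has the new bond come there?

A number needs its terms fixed, so these come now. Unless something else is named, an energy here is an electronic energy at B3LYP-D3(BJ)/def2-SVP in the gas phase, and a barrier is counted from the minimum at the reactant end of the path. Bond orders need the same care: by bond order is meant the Wiberg bond order in the IAO basis.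

The shape of the path comes ahead of any height. The path runs in one stage.

How much energy does that climb take? The climb comes out in the calculation as a barrier in electronic energy above the minimum at the reactant end of the path at B3LYP-D3(BJ)/def2-SVP in the gas phase that comes to 25.8 kcal/mol. Beside it stands a barrier in electronic energy above the minimum at the reactant end of the path at ωB97M-V/def2-TZVP//B3LYP-D3(BJ)/def2-SVP in the gas phase that comes to 27.4 kcal/mol.

Height and place are separate questions, and the place is the next thing to pin down. The transition state lies at 48% of the stretch of the path in which the bonds change. Judged by how far the bond changes have come, the transition state is central.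

What do the atoms look like around the saddle point? The distance to watch is C6-N7, the bond that closes the ring. 50% into the stretch of the path in which the bonds change, the electronic energy at B3LYP-D3(BJ)/def2-SVP in the gas phase stands at 25.7 kcal/mol above the minimum at the reactant end of the path; C6-N7 is 2.12 Å long (bond order 0.46).

At what point does C6-N7 reach the midpoint of its own change? C6-N7 reaches half of its change at 54% of the stretch of the path in which the bonds change.

A sceptic still wants to see the path beyond the saddle point. The atoms to look at are again C6 and N7. 95% into the stretch of the path in which the bonds change, the electronic energy at B3LYP-D3(BJ)/def2-SVP in the gas phase stands at 1.3 kcal/mol above the minimum at the reactant end of the path; C6-N7 is 1.61 Å long (bond order 0.95). At 95% of that stretch the path is not yet at its end: the energy there lies 8.5 kcal/mol above the minimum at the product end of the path. For the step as a whole the calculation gives a reaction energy in electronic energy between the minima at the two ends of the path at B3LYP-D3(BJ)/def2-SVP in the gas phase that comes to -7.2 kcal/mol.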